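Notes to self on one step and a blind forecast of it. What the forecaster could see: the structures, the list of bonds that change, the method and the medium. What it could not see: any number from the calculation.

The reaction is `C[C:7](C)([C:1](O)=[O:2])[CH2:5]O.[H][H]>>C[CH:7](C)[C:1](O)([OH:2])[CH2:5]O`. The reactants are the acid `C[C:7](C)([CH2:5]O)[C:1](=[O:2])O` and the hydrogen molecule `[H][H]`, and there is one product, `C[CH:7](C)[C:1](O)([OH:2])[CH2:5]O`. Reading the drawn structures: C7 is the quaternary carbon, carrying two methyl groups, the carboxyl carbon C1 and the hydroxymethyl carbon C5. Three bonds form, namely C7-Ha, O2-Hb and C1-C5. Two bonds break, namely Hb-Ha and C7-C5. The double bond C1-O2 drops to a single bond. In the product C1 carries two hydroxyl groups, the hydroxymethyl group and the isopropyl group built on C7. The reacting atoms form a ring of six atoms at the transition state.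

Now the reasoning of the forecast. The forecaster pictured two events joined in one step, each of which it thought would be difficult alone. One event, in the forecaster's view, was a polar splitting of the hydrogen molecule. The other, it reasoned, was a shift of the hydroxymethyl carbon between two neighbouring carbons, and it expected that carbon to bridge the two at the transition state. The forecaster argued that nothing in the substrate would help. It thought that the hydrogen molecule would offer no polarity until stretched. It reasoned that the price of losing the carbon-oxygen double bond and the hydrogen-hydrogen bond would be paid at the transition state, so the barrier should be very high. The forecaster assumed that the overall energy change would be small, so it expected a central transition state. For the two bonds to the shifting carbon it guessed lengths close to each other, and it expected the breaking one to be slightly longer since it is the breaking bond.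

On to the calculation, geometry before energy. The saddle point shows lengths of 1.93 Å for C7-Ha and 1.69 Å for O2-Hb and 1.65 Å for C1-C5 and 0.82 Å for Hb-Ha and 2.43 Å for C7-C5 at the transition state. A word on terms: by bond order is meant the Wiberg bond order in the IAO basis, by charge the IAO charge, at B3LYP-D3(BJ)/def2-SVP on the data set's geometries. For the pair of bonds to C5, the calculation gives a bond order of 0.75 for C1-C5 at the transition state and a bond order of 0.13 for C7-C5. On the shares of change there: C1-C5 has made 78% of its change in bond order, and C7-C5 has made 87% of its change in bond order. The hydrogen molecule is the next thing to look at. The calculation gives a bond order of 0.74 for Hb-Ha, and the bond order of C7-Ha at the transition state, 0.17, and that of O2-Hb, 0.17, are about the same. Setting the carbon shift beside the hydrogen transfer: at the transition state, Hb-Ha is less advanced than C7-C5, and at the transition state, O2-Hb is less advanced than C1-C5. Over all five bonds, the several forming and breaking bonds have made 46% of their change in bond order on average at the transition state, and the calculation gives a synchronicity of 0.60 at the transition state.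

For the energies, the convention: energies are given in electronic energy at B3LYP-D3/TZVP in the gas phase, unless something else is named, and a barrier is counted from the separate reactants, each as the data set optimised it on its own. The saddle point and the energies, at B3LYP-D3/TZVP, come from the RGD1 data set, which assigned the saddle point to this reaction with a trained classifier and reports no path followed from it at a DFT level; ours, on the data set's geometries, are the bond orders and charges, at B3LYP-D3(BJ)/def2-SVP. The calculation gives a 76.4 kcal/mol barrier in electronic energy at B3LYP-D3/TZVP in the gas phase (above the separate reactants, each as the data set optimised it on its own). Between the two sides it gives a reaction energy in electronic energy at B3LYP-D3/TZVP in the gas phase (between the molecules of the two sides, each as the data set optimised it on its own) that comes to -4.6 kcal/mol. For the back reaction it gives a reverse barrier of 81.1 kcal/mol in electronic energy at B3LYP-D3/TZVP in the gas phase (above the product as the data set optimised it on its own).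

Verdicts, item by item. On the barrier: the blind forecast of 92.0 kcal/mol for the barrier in electronic energy at B3LYP-D3/TZVP in the gas phase (above the separate reactants, each as the data set optimised it on its own) was 15.6 kcal/mol too high. On the position of the transition state: the blind forecast that the transition state would be central holds: the saddle point is central. On the forming carbon-carbon bond: the blind forecast of 2.05 Å for C1-C5 at the transition state was 0.40 Å too long. On the breaking carbon-carbon bond: the forecast of 2.12 Å for C7-C5 was 0.31 Å too short.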